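Bonds to account for in `c1ccc([C:5]#[N+:2][S-:6])cc1.C[C:1](C=O)=[CH2:4]>>C[C@:1]1(C=O)[C:5](c2ccccc2)=[N:2][S:6][CH2:4]1`: C5-C1 forms and S6-C4 forms, two new bonds. Left side first. C5 carries the phenyl ring and is triple-bonded to N2, N2 bears the formal plus charge, and S6, on the far side of N2, bears the formal minus charge. In the alkene, C1 carries a methyl group and the aldehyde group, and C4 is the methylene end. Now the right side. C5-N2 is drawn double, and C1-C4 drops to a single bond. Both formal charges are gone. C1, C5, N2, S6 and C4 make up a five-membered ring, with S6 bonded to both N2 and C4, and C1 now has four carbon neighbours. The step drawn here, read from left to right, is a 1,3-dipolar cycloaddition of a nitrile sulfide to an alkene.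

Where the geometries come from: the saddle point and the minima on both sides were optimised at B3LYP-D3(BJ)/def2-SVP in the gas phase, and every other level here is a single point on those geometries. The transition state is s-trans: the carbonyl group on C1 has its oxygen on the side of its bond to C1 away from the double bond C1-C4.

Open questions for this saddle point. How high is the barrier at the level of the optimisation? What does each single point give? And how far does each of those values lie from the value at the optimisation level?

Unless something else is named, barriers are counted from the separated molecules and given in electronic energy, in the gas phase, at B3LYP-D3(BJ)/def2-SVP. Starting from the optimised structures, the calculation has a 2.7 kcal/mol barrier at B3LYP-D3(BJ)/def2-SVP in the gas phase, in electronic energy, above the separated molecules. Keeping the functional and changing the basis set brings a 5.1 kcal/mol barrier at B3LYP-D3(BJ)/def2-TZVP//B3LYP-D3(BJ)/def2-SVP in the gas phase, in electronic energy, above the separated molecules. A second functional on that same basis set comes out with a 3.1 kcal/mol barrier at PBE0-D3(BJ)/def2-TZVP//B3LYP-D3(BJ)/def2-SVP in the gas phase, in electronic energy, above the separated molecules. The third single point, with a third functional and a third basis set, has a 6.2 kcal/mol barrier at M06-2X/6-31G(d)//B3LYP-D3(BJ)/def2-SVP in the gas phase, in electronic energy, above the separated molecules.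

Now the reaction energies, in the same order of levels. What does the whole step come to, from the two reactants to the ring? The optimisation level has a -37.0 kcal/mol reaction energy at B3LYP-D3(BJ)/def2-SVP in the gas phase, in electronic energy, between the separate, relaxed molecules of the two sides. With the basis set changed, the step comes to a -33.3 kcal/mol reaction energy at B3LYP-D3(BJ)/def2-TZVP//B3LYP-D3(BJ)/def2-SVP in the gas phase, in electronic energy, between the separate, relaxed molecules of the two sides. The second functional brings a -44.4 kcal/mol reaction energy at PBE0-D3(BJ)/def2-TZVP//B3LYP-D3(BJ)/def2-SVP in the gas phase, in electronic energy, between the separate, relaxed molecules of the two sides. The third single point has a -43.4 kcal/mol reaction energy at M06-2X/6-31G(d)//B3LYP-D3(BJ)/def2-SVP in the gas phase, in electronic energy, between the separate, relaxed molecules of the two sides.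

Back to the barrier, for the last question, level by level. Set against B3LYP-D3(BJ)/def2-SVP, B3LYP-D3(BJ)/def2-TZVP//B3LYP-D3(BJ)/def2-SVP raises the barrier, counted from the separated molecules, by 2.4 kcal/mol; both barriers are in electronic energy in the gas phase. Next in line, set against B3LYP-D3(BJ)/def2-SVP, PBE0-D3(BJ)/def2-TZVP//B3LYP-D3(BJ)/def2-SVP moves the barrier, counted from the separated molecules, by 0.4 kcal/mol: the two values count as about the same; both barriers are in electronic energy in the gas phase. For the third single point, set against B3LYP-D3(BJ)/def2-SVP, M06-2X/6-31G(d)//B3LYP-D3(BJ)/def2-SVP raises the barrier, counted from the separated molecules, by 3.5 kcal/mol; both barriers are in electronic energy in the gas phase.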